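At the reactant end of the path stand the sulfoxide `CC[S@:3](=O)C1OCCO1` and the peracid `C[C:7](=[O:2])[O:5][OH:4]`. Sulfur S3 carries an ethyl group, one oxygen and a ring carbon. That ring has five members, two of them oxygen. In the peracid, C7 carries a methyl group, a double bond to O2 and a single bond to O5; O5 is joined to O4, and O4 carries H4. The reaction as drawn is `CC[S@:3](=O)C1OCCO1.C[C:7](=[O:2])[O:5][OH:4]>>CC[S@:3](=O)(C1OCCO1)=[O:4].C[C:7]([OH:2])=[O:5]`. The step drawn here, read from left to right, is an oxidation of a sulfoxide to a sulfone by a peracid. The right side holds the sulfone `CCS(=O)(=O)C1OCCO1` and the acid `CC(=O)O`.

Reading one side against the other, S3-O4 forms and H4-O2 forms, while O4-H4 breaks and O4-O5 breaks. In the drawing, C7-O2 drops to a single bond and O5-C7 rises to a double bond. O4 thus passes from O5 to S3, and H4 passes from O4 to O2. The ethyl group, the ring and the oxygen already on S3 stand the same on both sides of the arrow. C7 stays bonded to O2 and O5 on both sides, and its methyl group is untouched. The drawing leaves open the place of the transition state on the path and the sequence of these bond changes.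

The level is B3LYP-D3(BJ)/def2-SVP in the gas phase and the energies are given in electronic energy, unless something else is named; a barrier is counted from the complex of the two partners. Bond orders are Wiberg bond orders in the IAO basis. The atom to watch is O4, which stands in S3-O4, O4-H4 and O4-O5. In the calculation, 25% into the stretch of the path in which the bonds change, the electronic energy at B3LYP-D3(BJ)/def2-SVP in the gas phase stands at 10.7 kcal/mol above the complex of the two partners; S3-O4 is 2.29 Å long (bond order 0.21), H4-O2 is 1.74 Å long (0.11), O4-H4 is 1.00 Å long (0.74), O4-O5 is 1.66 Å long (0.67).

Where does the transition state lie? The transition state comes at 34% of the stretch of the path in which the bonds change. The calculation gives a barrier in electronic energy above the complex of the two partners at B3LYP-D3(BJ)/def2-SVP in the gas phase that comes to 11.3 kcal/mol. Beside it stands a barrier in electronic energy above the complex of the two partners at ωB97M-V/def2-TZVP//B3LYP-D3(BJ)/def2-SVP in the gas phase that comes to 21.8 kcal/mol. How far have the bond changes come at that point? Judged by how far the bond changes have come at the transition state, 22% on average (under 40% early, over 60% late), the transition state is early; the per cent of the stretch says where it lies on the way, which is another measure. Which has come further there, S3-O4 or O4-O5? O4-O5 is further along than S3-O4 at the transition state.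

The path runs in one stage. Do the bonds change together or one after the other? Along the path S3-O4 lags behind O4-O5, and along the path S3-O4 changes before H4-O2. The pair on H4 is H4-O2 and O4-H4. Along the path H4-O2 and O4-H4 change together. In numbers, O4-O5 reaches half of its change at 40% of the stretch of the path in which the bonds change, and S3-O4 reaches half of its change at 60% of that stretch. For the pair on H4, H4-O2 reaches half of its change at 88% of that stretch, and O4-H4 reaches half of its change at 89% of that stretch.

The bonds to read once more are H4-O2, O4-H4 and O4-O5. Then, in the calculation, 99% into the stretch of the path in which the bonds change, the electronic energy at B3LYP-D3(BJ)/def2-SVP in the gas phase stands at 33.6 kcal/mol below the complex of the two partners; S3-O4 is 1.64 Å long (bond order 0.97), H4-O2 is 1.06 Å long (0.66), O4-H4 is 1.56 Å long (0.19), O4-O5 is 2.36 Å long (0.02). The point at 99% of that stretch is not the path's end: its energy stands 29.7 kcal/mol above the minimum at the product end of the path. The whole path carries a -63.3 kcal/mol reaction energy in electronic energy between the minima at the two ends of the path at B3LYP-D3(BJ)/def2-SVP in the gas phase. Oxidised sulfur needs a larger basis than def2-SVP. B3LYP-D3(BJ)/def2-SVP puts this step's reaction energy too high: on the same geometries ωB97M-V/def2-TZVP gives -75.4 kcal/mol.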